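The pentafluorophenyl member is drawn as `C[C:4]([CH3:2])=[C:9](C)[C:7](c1c(F)c(F)c(F)c(F)c1F)=[O:3]>>C[C:4](=[CH2:2])/[C:9](C)=[C:7](/c1c(F)c(F)c(F)c(F)c1F)[OH:3]`, and the cyclopropyl member as `C[C:4]([CH3:2])=[C:9](C)[C:7](C1CC1)=[O:3]>>C[C:4](=[CH2:2])/[C:9](C)=[C:7](/C1CC1)[OH:3]`. The two reactions shown share their class: either one, taken from left to right as drawn, is a [1,5] sigmatropic shift of hydrogen from a methyl group, cis to the carbonyl group, to the oxygen of an enone or enal, giving a dienol.

The single change between the two structures is the group on C7: a pentafluorophenyl group in the pentafluorophenyl member, a cyclopropyl group in the cyclopropyl member. The pentafluorophenyl group is a six-membered carbon ring bearing five fluorine atoms, and the cyclopropyl group is a three-membered carbon ring. On the left-hand side of each reaction stands an enone, with the carbonyl group C7-O3 attached to the alkene C4-C9 through C7 and C9, and with H2 on the methyl carbon C2, which is attached to C4. On the right-hand side stands a dienol, with a methylene end at C2 and a hydroxyl group at O3 on C7. In both reactions the right-hand side has the H2-O3 bond, and the H2-C2 bond is gone. C2-C4 rises to a double bond, and C9-C7 rises to a double bond. C4-C9 drops to a single bond, and C7-O3 drops to a single bond. The changed group is bonded directly to C7 on each side, so it stands on an atom whose bonds change: the carbonyl carbon on the left-hand side, the hydroxyl-bearing alkene carbon on the right-hand side. C9 and O3 are the neighbours of C7, and C4, C2 and H2 lie further off from the group.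

A reaction energy is, for both members, the difference between the reactant and the product, each at its lowest located minimum, left-hand side subtracted from right-hand side; lower means more negative or less positive, and a lower member is named only where the two differ by more than 1.0 kcal/mol; the same structures, those optimised at B3LYP-D3(BJ)/def2-SVP, are used at both levels; gas phase and electronic energy are common to the four reaction energies. At B3LYP-D3(BJ)/def2-SVP, 9.1 kcal/mol is computed as the reaction energy of the pentafluorophenyl member, 12.1 kcal/mol as that of the cyclopropyl member: a difference of 3.0 kcal/mol, and the pentafluorophenyl member lies lower. The reaction energies at ωB97M-V/def2-TZVP are 7.5 kcal/mol (the pentafluorophenyl member) and 11.6 kcal/mol (the cyclopropyl member): a difference of 4.1 kcal/mol, and the pentafluorophenyl member lies lower. Subtracting the pentafluorophenyl member's reaction energy from the cyclopropyl member's gives the energy of a formal exchange: the cyclopropyl member's reaction forwards, the pentafluorophenyl member's backwards. Between B3LYP-D3(BJ)/def2-SVP and ωB97M-V/def2-TZVP the shifts in reaction energy are -1.6 kcal/mol for the pentafluorophenyl member, -0.5 kcal/mol for the cyclopropyl member; the difference between the two changes by 1.1 kcal/mol, from +3.0 kcal/mol to +4.1 kcal/mol. In this class, where 148 pairs of 120 reactions are counted, the median sizes are 0.8 kcal/mol for the shift of a reaction energy and 0.6 kcal/mol for the change of a difference; in eight pairs out of ten the change stays at 1.2 kcal/mol or less; for the 89 pairs that can be ranked at B3LYP-D3(BJ)/def2-SVP, the ranking at ωB97M-V/def2-TZVP is the same in 65, reversed in 1 and too close to call in 23; this pair was itself counted for the class. If a further pair from the class is to be judged, take the difference at ωB97M-V/def2-TZVP to be its value at B3LYP-D3(BJ)/def2-SVP: within 1.2 kcal/mol of that value eight times out of ten; the lower member stays the lower in 65 of 89 pairs that can be ranked; one reaction energy alone shifts by 0.8 kcal/mol in the median, more than the 0.6 kcal/mol of a difference but short of double; whether either level is right in itself, these counts do not say. This pair: a change of 1.1 kcal/mol in the difference, within the 1.2 kcal/mol that covers eight pairs in ten; and the pentafluorophenyl member keeps the lower reaction energy from B3LYP-D3(BJ)/def2-SVP to ωB97M-V/def2-TZVP.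

How often such an estimate holds was counted on some computed cases of the class; for further cases it may hold less often.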